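The forecaster could see the structures and the bonds that change; it could see none of the calculation's numbers. The step as drawn is `CC(=O)[C:5]([CH:4]=[CH2:7])=[CH2:9].CC(=O)OC[CH:8]=[O:2]>>CC(=O)OC[C@@H:8]1[CH2:9][C:5](C(C)=O)=[CH:4][CH2:7][O:2]1`. The step drawn here, read from left to right, is a hetero-Diels-Alder reaction of a diene with a heterodienophile. Partner A is `[CH2:7]=[CH:4][C:5](=[CH2:9])C(C)=O`, which bears C4, C5, C7 and C9, and partner B is `CC(=O)OC[CH:8]=[O:2]`, which bears O2 and C8.

What can be read off these drawings with certainty? In partner A the carbons C7, C4, C5 and C9 form a chain with double bonds at C4-C7 and C5-C9, and an acetyl group stands on C5. In partner B the aldehyde carbon C8 is double-bonded to O2 and carries an acetoxymethyl group. Two bonds form, C9-C8 and C7-O2, and they close a ring of six atoms that contains O2. In the drawn product C5-C4 rises to a double bond, while C4-C7, C9-C5 and C8-O2 each drop to a single bond.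

Everything beyond that is inference. The forecaster reasoned that the acetyl group would withdraw electron density from the diene. It thought the aldehyde would be an electron-poor partner as well. The forecaster concluded that neither partner would donate strongly, and that charge transfer would do little for the transition state. That lack should push the barrier up for a thermal step with no acid present. The forecaster expected the two new bonds to be unequal at the transition state. It reasoned that C8 would be the more electrophilic site, which C9 should reach first. The forecaster thought the oxygen lone pairs would repel the approaching diene, so C7-O2 should stay the longer contact. The forecaster judged that the transition state would be central between reactants and product.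

What has to be known now? The height of the climb comes before anything else. Unless something else is named, an energy here is an enthalpy at B3LYP-D3(BJ)/def2-SVP in the gas phase and a barrier is counted from the separated molecules. What does it cost to bring the partners into shape? The electronic distortion energy of partner B at B3LYP-D3(BJ)/def2-SVP in the gas phase, 15.6 kcal/mol, is smaller than that of partner A, 23.5 kcal/mol. What comes back once they meet? Against that cost stands an electronic interaction energy of -27.6 kcal/mol between the two distorted partners at the transition state at B3LYP-D3(BJ)/def2-SVP in the gas phase. The climb itself begins with an 11.6 kcal/mol barrier in electronic energy above the separated molecules at B3LYP-D3(BJ)/def2-SVP in the gas phase. Counted in enthalpy, the step has a 12.7 kcal/mol barrier in enthalpy above the separated molecules at B3LYP-D3(BJ)/def2-SVP in the gas phase. The blind forecast of 26.0 kcal/mol for the barrier in enthalpy above the separated molecules at B3LYP-D3(BJ)/def2-SVP in the gas phase came out 13.3 kcal/mol too high.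

Where do the reacting atoms stand at the top of that climb? Take the carbon-carbon contact alone: the optimised structure has a C9-C8 distance of 2.05 Å at the transition state. The forecast of 2.05 Å for C9-C8 came out exactly right, which counts as a hit. The same question goes to the carbon-oxygen contact, and the saddle point has a C7-O2 distance of 2.05 Å. The forecast of 2.38 Å for C7-O2 came out 0.33 Å too long. What distance remains to be covered? The path ends with a C9-C8 distance of 1.53 Å at the product end of the path and a C7-O2 distance of 1.41 Å.

How much bonding stands behind those distances? By bond order is meant the Wiberg bond order in the IAO basis, by charge the IAO charge. The new contacts show C9-C8 with a bond order of 0.46 at the transition state and C7-O2 with a bond order of 0.35. The carbon chain of partner A shows C9-C5 with a bond order of 1.37, C5-C4 with a bond order of 1.36 and C4-C7 with a bond order of 1.49. The aldehyde of partner B shows C8-O2 with a bond order of 1.45.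

One question is left: where on the path does this point lie? Along the path the bonds change in one stage. C9-C8 has made 45% of its change in bond order at the transition state, and C7-O2 has made 35% of its change in bond order. On average the two forming bonds stand at 40% of their change in bond order. The blind forecast that the transition state would be central holds: the transition state is central. On the same geometries the more reliable ωB97M-V/def2-TZVP gives this step an electronic barrier of 18.6 kcal/mol.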